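The reactant `C[C@H]1CO[C@@H](C)C1` is a saturated five-membered ring holding one oxygen atom and carrying two methyl groups. With labels it reads `C[C@@H]1OC[C@H:7]([CH3:1])[CH2:2]1`. The reacting methyl carbon C1 sits on ring carbon C7, whose ring neighbours are C2 and the methylene group bonded to oxygen. C2 is itself a methylene carbon; it bears H2 and is joined on its other side to the ring carbon that carries the second methyl group and the oxygen. The oxygen is thus bonded to neither C7 nor C2. The products are methane, `[CH4:1]`, and the unsaturated ring `C[C@H]1[CH:2]=[CH:7]CO1`. Four bonds are involved. C1-H2 forms, C2-H2 breaks, C1-C7 breaks, and C7-C2 rises to a double bond. The reacting atoms C1, C7, C2 and H2 close a ring of four atoms in the transition state.

From the structures alone, the forecaster reasoned that two strong single bonds must give way while their replacements are still incomplete. It reasoned further that the hydrogen would have to bridge two carbons at a poor angle, and that the ring oxygen would offer no help to the forming alkene. The forecaster therefore expected a very demanding climb. On sequence, the forecaster argued that the light hydrogen should start to leave C2 while the heavier carbon framework was still intact, so that C2-H2 would change before C1-H2. The forecaster thought the transition state should already look like the separated products, and it expected a late position for it. With one transition state and no intermediate, the path was expected to run in a single stage.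

Two conventions are needed for following the path: what follows is electronic energy at B3LYP-D3(BJ)/def2-SVP in the gas phase wherever nothing else is named, with each barrier counted from the minimum at the reactant end of the path, and bond orders are Wiberg bond orders in the IAO basis and charges are IAO charges.

The place to look on the reactant side of the summit is the four-membered ring, in particular where H2 stands between its two carbons and how the methyl carbon stands to C7. The calculation gives this situation: 28% into the stretch of the path in which the bonds change, the electronic energy at B3LYP-D3(BJ)/def2-SVP in the gas phase stands at 100.9 kcal/mol above the minimum at the reactant end of the path; C1-H2 is 1.88 Å long (bond order 0.02), C2-H2 is 1.25 Å long (0.61), C1-C7 is 2.12 Å long (0.69).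

Where does the summit lie? The calculation places it so that the transition state comes at 43% of the stretch of the path in which the bonds change. The climb to it comes out as a barrier of 113.8 kcal/mol in electronic energy above the minimum at the reactant end of the path at B3LYP-D3(BJ)/def2-SVP in the gas phase. A single-point energy on the same geometries gives a barrier of 117.8 kcal/mol in electronic energy above the minimum at the reactant end of the path at ωB97M-V/def2-TZVP//B3LYP-D3(BJ)/def2-SVP in the gas phase. On the height of the climb, the blind forecast of 90.0 kcal/mol for the barrier in electronic energy above the minimum at the reactant end of the path at B3LYP-D3(BJ)/def2-SVP in the gas phase came out 23.8 kcal/mol too low. On the position of the summit, the blind forecast that the transition state would be late does not hold: judged by how far the bond changes have come, the transition state is central.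

Beyond the summit, the same three distances are worth reading again, with attention to where H2 stands between its two carbons. According to the calculation, 51% into the stretch of the path in which the bonds change, the electronic energy at B3LYP-D3(BJ)/def2-SVP in the gas phase stands at 109.9 kcal/mol above the minimum at the reactant end of the path; C1-H2 is 1.47 Å long (bond order 0.28), C2-H2 is 1.59 Å long (0.12), C1-C7 is 2.16 Å long (0.21).

Do the bonds change as one, or in sequence? For the methyl carbon's two bonds the calculation gives a definite answer: along the path C1-C7 changes before C1-H2. For the two bonds to hydrogen, the blind forecast that C2-H2 would change before C1-H2 along the path has the numbers leaning in its favour: they put C2-H2 ahead, though not by enough on every measure for a firm call. On the shape of the path as a whole, the forecast that the path would run in one stage holds: the path runs in one stage.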